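`COc1ccc([C:9](=[O:3])[CH:8]=[C:4]=[O:5])cc1.CO[C:10]#[CH:1]>>COc1ccc(-[c:9]2[o:3][c:10](OC)[cH:1][c:4](=[O:5])[cH:8]2)cc1`

`COc1ccc([C:9](=[O:3])[CH:8]=[C:4]=[O:5])cc1.C[C:10]#[CH:1]>>COc1ccc(-[c:9]2[o:3][c:10](C)[cH:1][c:4](=[O:5])[cH:8]2)cc1`

Each of the two reactions drawn here, read from left to right, is a [4+2] cycloaddition of an alpha-oxoketene with an alkyne to a 4H-pyran-4-one.

The alpha-oxoketene is common to both members. Its ketone carbon C9, double-bonded to O3, carries a phenyl ring with a methoxy group para to C9, and is also bonded to C8. C8 bears one hydrogen and is double-bonded to the ketene carbon C4, which is in turn double-bonded to O5. That methoxy group on the phenyl ring is the same in both members and lies outside the reacting atoms. The partner in each case is a terminal alkyne with the triple bond C10-C1, and C1 bears a hydrogen. In both members two new bonds form: O3-C10 and C4-C1. No connection between atoms is lost. O3-C9 and C8-C4 drop to single bonds, C9-C8 rises to a double bond, and C10-C1 drops from a triple to a double bond. The one change lies on the alkyne: the methoxy member has a methoxy group on C10, bound through its oxygen, and the methyl member has a methyl group there. That group sits directly on a reacting atom, C10, which gains the bond to O3. Each product is a six-membered ring of five carbons and one oxygen. The ring runs O3, C9, C8, C4, C1, C10. O5 stands outside it as a carbonyl oxygen on C4, the phenyl ring stays on C9, and C10 bears the methoxy group in the product of the methoxy member and the methyl group in the product of the methyl member.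

The geometries come from the gas phase for both media; the zero of both barriers is the separated molecules; which barrier is the lower is said only for gaps over 1.0 kcal/mol; every barrier below is an electronic energy at B3LYP-D3(BJ)/def2-SVP.

The methoxy member comes to a barrier of 3.4 kcal/mol in the gas phase, the methyl member to one of 12.7 kcal/mol; the methoxy member's is the lower by 9.3 kcal/mol.

In a conductor-like polarizable continuum model of acetonitrile one finds a barrier of 6.4 kcal/mol for the methoxy member and of 15.2 kcal/mol for the methyl member; the methoxy member's is the lower by 8.8 kcal/mol.

Between the gas phase and the conductor-like model of acetonitrile the two barriers move by +3.0 kcal/mol (the methoxy member) and +2.5 kcal/mol (the methyl member); the gap between the two, counted as the methyl member's barrier less the methoxy member's, changes from +9.3 kcal/mol to +8.8 kcal/mol, by 0.5 kcal/mol.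

Over 301 counted pairs, made of 218 reactions of this class, by size, the median move is 2.6 kcal/mol for a barrier and 0.4 kcal/mol for a gap, and eight gaps of ten move by 0.7 kcal/mol or less; where the gap is called in the gas phase, in 196 pairs, the order holds in the conductor-like model of acetonitrile in 170, turns in 2 and is too close to call in 24; this pair is one of those counted.

As for a further pair of this class, the gap in the conductor-like model of acetonitrile is usually found within 0.7 kcal/mol of the gap in the gas phase; a single barrier is another matter: its median move, 2.6 kcal/mol, is at least twice the gap's, 0.4 kcal/mol; the 0.7 kcal/mol comes from the spread of the gaps' moves and says nothing of the error of the continuum model.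

For this pair the gap's move is 0.5 kcal/mol: within the 0.7 kcal/mol that covers eight cases of ten; the pair's order holds: the methoxy member has the lower barrier in the gas phase and in the conductor-like model of acetonitrile.

How often such an estimate holds was counted on some computed cases of the class; for further cases it may hold less often.

Outside that comparison, on the same geometries, the more reliable ωB97M-V/def2-TZVP gives gas-phase barriers of 10.3 kcal/mol for the methoxy member and 20.4 kcal/mol for the methyl member.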